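What is the shift in the computed barrier of this step, and what margin do I keep on a further step?

Start with the groups on the reacting atoms, as drawn: `[CH:2]#[N+:4][NH-:7].C[Si](C)(C)[C:9](C)=[CH2:6]>>C[Si](C)(C)[C@@:9]1(C)[CH:2]=[N:4][NH:7][CH2:6]1`.

The step drawn here, read from left to right, is a 1,3-dipolar cycloaddition of a nitrile imine to an alkene.

In the nitrile imine, C2 carries one hydrogen and is triple-bonded to N4, which has the formal positive charge. N7 carries one hydrogen and the formal negative charge. In the alkene, C9 bears a trimethylsilyl group and a methyl group, and it is double-bonded to C6, a methylene end. Two bonds form: C2-C9 joins the hydrogen-bearing carbon of the nitrile imine to the substituted alkene carbon, and N7-C6 joins the nitrogen end to the methylene end. C2-N4 drops to a double bond, and C9-C6 drops to a single bond. The drawn product carries no formal charge on N4 or N7. It is a five-membered ring running C9, C2, N4, N7, C6. With four different neighbours, C9 is a stereocentre in the product as drawn.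

No structure was relaxed in a solvent model: each such model acts on the gas-phase geometries as they are; each barrier stands above the separated molecules; the level is B3LYP-D3(BJ)/def2-SVP throughout, and the kind of energy is electronic.

This step has a barrier of 4.2 kcal/mol in the gas phase and one of 5.5 kcal/mol in a conductor-like polarizable continuum model of toluene, a shift of +1.3 kcal/mol with the change of medium.

Across the 217 steps counted in this class, a median shift of +1.2 kcal/mol is found, and a span of +0.8 kcal/mol to +1.7 kcal/mol for eight of ten; this step, itself counted, lies within that span.

Where a further step of this class comes in, the class's rule gives that step's barrier in the conductor-like model of toluene as the one in the gas phase plus 1.2 kcal/mol, the margin being 0.5 kcal/mol, the farthest that the span runs from its median; the margin tells how well the one medium's barrier can stand in for the other's, nothing on the continuum model's accuracy.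

Worked through for this step, 4.2 kcal/mol plus 1.2 kcal/mol equals 5.4 kcal/mol, while the conductor-like model of toluene gives 5.5 kcal/mol; the gap, 0.1 kcal/mol, lies inside the margin; without the 1.2 kcal/mol of the rule the gap is 1.3 kcal/mol.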